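Start with the molecule as drawn, every bond still in place. The reactant `CC1([CH3:2])C[NH:7][C:6]1=O` is a four-membered ring holding an amide: N7 is bonded to the carbonyl carbon C6, and the ring carbon next to C6 carries two methyl groups. One of these methyl groups is C2, and H2 is one of its hydrogens. The product `C[C@@]1(C[NH2:7])[C:6](=O)[CH2:2]1` is a three-membered ring ketone with an aminomethyl side chain.

Going from one drawing to the other takes four changes. C2-H2 breaks and N7-H2 forms, so the hydrogen moves from the methyl carbon to the nitrogen. N7-C6 breaks, which opens the amide ring, and C2-C6 forms, which closes the new small ring. The reacting atoms C2, H2, N7 and C6 make a ring of four atoms at the transition state.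

That leaves several things to ask. How high is the barrier? Where on the path does the transition state lie? Does the hydrogen move in step with the building of the carbon skeleton, or does one of these go first?

Two conventions are needed for what comes next. On the energies, what follows is electronic energy at B3LYP-D3(BJ)/def2-SVP in the gas phase wherever nothing else is named, with each barrier counted from the minimum at the reactant end of the path. On the bonds, the bond orders are of Wiberg's kind, in the IAO basis.

The hydrogen is the thing to watch on the way up: where does H2 stand between its two partners, and what are the two bonds at C6 doing there? In the calculation, 24% into the stretch of the path in which the bonds change, the electronic energy at B3LYP-D3(BJ)/def2-SVP in the gas phase stands at 85.9 kcal/mol above the minimum at the reactant end of the path; C2-C6 is 2.21 Å long (bond order 0.08), N7-H2 is 1.25 Å long (0.44), C2-H2 is 1.63 Å long (0.43), N7-C6 is 1.64 Å long (0.74).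

Where is the top from here? The computed path shows that the transition state comes at 30% of the stretch of the path in which the bonds change. The climb to it comes out as a barrier of 89.8 kcal/mol in electronic energy above the minimum at the reactant end of the path at B3LYP-D3(BJ)/def2-SVP in the gas phase. A single-point energy on the same geometry gives a barrier of 87.9 kcal/mol in electronic energy above the minimum at the reactant end of the path at ωB97M-V/def2-TZVP//B3LYP-D3(BJ)/def2-SVP in the gas phase.

Now to the question of sequence. For the two bonds to the hydrogen, along the path C2-H2 and N7-H2 change together. For the new bond of the small ring, along the path C2-C6 lags behind C2-H2.

What remains is the product end of the path. There the things to look at are the new three-membered ring at C2 and C6, the amine nitrogen with its extra hydrogen, and the distance that N7 has put between itself and the carbonyl carbon. The calculation finds that 99% into the stretch of the path in which the bonds change, the electronic energy at B3LYP-D3(BJ)/def2-SVP in the gas phase stands at 52.9 kcal/mol above the minimum at the reactant end of the path; C2-C6 is 1.52 Å long (bond order 0.93), N7-H2 is 1.02 Å long (0.92), C2-H2 is 2.77 Å long (0.00), N7-C6 is 2.11 Å long (0.20).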